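`O=S(=O)(c1ccccc1)[CH:3]=[N+:8]=[N-:9].FC(F)[C:1]#[CH:6]>>O=S(=O)(c1ccccc1)[C@H:3]1[N:8]=[N:9][C:1](C(F)F)=[CH:6]1`

`[CH2:3]=[N+:8]=[N-:9].FC(F)[C:1]#[CH:6]>>FC(F)[C:1]1=[CH:6][CH2:3][N:8]=[N:9]1`

Read from left to right, both reactions drawn here are of one class: each is a 1,3-dipolar cycloaddition of a diazo compound to an alkyne.

The single change lies at C3: the phenylsulfonyl member carries a phenylsulfonyl group there, attached through sulfur, and the hydrogen member carries a hydrogen in its place. C3 thus holds one hydrogen and the sulfur in the phenylsulfonyl member and two hydrogens in the hydrogen member, whose diazo compound is diazomethane. In both members the diazo unit is the chain of C3, N8 and N9, drawn with a positive formal charge on N8 and a negative one on N9. The partner is the same molecule in both: a terminal alkyne whose C1 carries a difluoromethyl group and whose C6 carries a hydrogen. Two bonds form in each reaction, C3-C6 and N9-C1, so the two ends of the diazo chain are joined to the two alkyne carbons. C3-N8 drops to a single bond, and C6-C1, a triple bond in the alkyne, drops to a double bond. The varied group sits directly on C3, an atom that gains a bond to carbon. Each product is a neutral ring of five atoms, C3, N8, N9, C1 and C6, with a double bond between the two nitrogens and C3 as its saturated carbon, which retains the group it started with.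

Which barrier is the lower is said only for gaps over 1.0 kcal/mol; the kind of energy and the level stay the same throughout: electronic energy, at B3LYP-D3(BJ)/def2-SVP; a barrier means, for both members, the height above the separated molecules; the energies in both media rest on the geometries optimised in the gas phase.

In the gas phase the calculation gives 7.9 kcal/mol for the phenylsulfonyl member and 9.6 kcal/mol for the hydrogen member: the two lie 1.7 kcal/mol apart, and the phenylsulfonyl member has the lower barrier.

The phenylsulfonyl member comes to a barrier of 9.2 kcal/mol in a conductor-like polarizable continuum model of toluene, the hydrogen member to one of 9.7 kcal/mol; at 0.5 kcal/mol apart the two are too close to call.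

The change from the gas phase to the conductor-like model of toluene moves the phenylsulfonyl member's barrier by +1.3 kcal/mol and the hydrogen member's by +0.1 kcal/mol; the gap between the two, counted as the hydrogen member's barrier less the phenylsulfonyl member's, changes from +1.7 kcal/mol to +0.5 kcal/mol, by 1.2 kcal/mol.

Taking the counted pairs of the class together, 326 pairs of 312 reactions, barriers move by 0.9 kcal/mol in the median, gaps by 0.3 kcal/mol, each taken without its sign; in eight of ten pairs the gap moves by 0.7 kcal/mol at most; of the 225 pairs whose gap is called in the gas phase, the order is kept in the conductor-like model of toluene by 211, turned round by none and too close to call for 14; the count holds this pair too.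

As for a further pair of this class, the gap in the gas phase stands for the gap in the conductor-like model of toluene, give or take 0.7 kcal/mol in eight cases of ten; the barriers themselves move at least twice as far: 0.9 kcal/mol in the median against 0.3 kcal/mol; these numbers leave aside how near the continuum model comes to the truth.

The gap of this pair moves by 1.2 kcal/mol, which lies beyond the 0.7 kcal/mol of eight in ten; the pair's order, called in the gas phase, comes too close to call in the conductor-like model of toluene.

How often such an estimate holds was counted on some computed cases of the class; for further cases it may hold less often.

Outside that comparison, on the same geometries, the more reliable ωB97M-V/def2-TZVP gives gas-phase barriers of 14.3 kcal/mol for the phenylsulfonyl member and 12.8 kcal/mol for the hydrogen member. By those values the hydrogen member has the lower barrier, the reverse of the order found above. In toluene, by the same solvent shifts as above, they become 15.6 kcal/mol for the phenylsulfonyl member and 12.9 kcal/mol for the hydrogen member, so there the hydrogen member has the lower barrier.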